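`O=CN[CH:1]([OH:6])[CH3:7]`

Start with what the drawing allows and nothing more. C1 carries four groups: the hydroxyl group O6-H6, the methyl carbon C7, a hydrogen, and a nitrogen that bears a formyl group. The reaction as drawn is `O=CN[CH:1]([OH:6])[CH3:7]>>O=CN[CH:1]=[O:6].[CH4:7]`. C7-H6 forms, O6-H6 breaks, C1-C7 breaks, and C1-O6 gains double-bond character. Methane leaves, and C1 stays on the nitrogen as a carbonyl carbon. The reacting atoms C1, O6, H6 and C7 make up a ring of four atoms in the transition state.

What would such a step cost? The forecaster reasoned that H6 would have to travel between a poorly aligned oxygen and carbon. It argued that C1-C7 would have to break against a poor leaving partner. The forecaster expected the nitrogen lone pair to help as C1-C7 lengthens, but it still judged the step to be costly.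

Which bond would go first? The forecaster expected C1-C7 to change before C7-H6. It reasoned that C1-C7 would have to stretch until C7 could pick up H6. Only then should O6-H6 break as C7-H6 forms.

Where would the transition state sit? The forecaster judged the reaction to be close to thermoneutral or mildly exothermic, and it expected a transition state roughly midway. It also expected the motions to overlap enough for a single stage through one transition state.

Now the path, from the reactant end. What follows is electronic energy at B3LYP-D3(BJ)/def2-SVP in the gas phase wherever nothing else is named, with each barrier counted from the minimum at the reactant end of the path. By bond order is meant the Wiberg bond order in the IAO basis, by charge the IAO charge.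

How many stages are there? The blind forecast that the path would run in one stage holds: the path has a single stage.

Where does the transition state lie? The transition state lies at 41% of the stretch of the path in which the bonds change.

How do C7-H6, O6-H6 and C1-C7 stand at that point? 41% into the stretch of the path in which the bonds change, the electronic energy at B3LYP-D3(BJ)/def2-SVP in the gas phase stands at 79.5 kcal/mol above the minimum at the reactant end of the path; C7-H6 is 1.40 Å long (bond order 0.30), O6-H6 is 1.30 Å long (0.29), C1-C7 is 1.99 Å long (0.44).

How high is that barrier? The calculation gives a barrier of 81.8 kcal/mol in electronic energy above the minimum at the reactant end of the path at ωB97M-V/def2-TZVP//B3LYP-D3(BJ)/def2-SVP in the gas phase. Beside it stands a barrier of 79.5 kcal/mol in electronic energy above the minimum at the reactant end of the path at B3LYP-D3(BJ)/def2-SVP in the gas phase. The blind forecast of 78.0 kcal/mol for the barrier in electronic energy above the minimum at the reactant end of the path at B3LYP-D3(BJ)/def2-SVP in the gas phase came out 1.5 kcal/mol too low, which counts as a hit.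

Next, the position of that point between the two ends. The blind forecast that the transition state would be central holds: the three forming and breaking bonds have made 51% of their change in bond order at the transition state, on average: by that measure (under 40% early, over 60% late) it is central; where it lies on the way, in per cent of the stretch, is another measure.

Do the bonds change together or one after the other? O6-H6 is half changed at 36% of the stretch of the path in which the bonds change; C1-C7 is half changed at 39% of that stretch; C7-H6 is half changed at 50% of that stretch. The blind forecast that C1-C7 would change before C7-H6 along the path has the numbers leaning its way: they put C1-C7 ahead, though not by enough on every measure for a firm call.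

What is left of O6-H6 and C1-C7 further along the stretch? 98% into the stretch of the path in which the bonds change, the electronic energy at B3LYP-D3(BJ)/def2-SVP in the gas phase stands at 29.1 kcal/mol above the minimum at the reactant end of the path; C7-H6 is 1.08 Å long (bond order 0.88), O6-H6 is 1.77 Å long (0.01), C1-C7 is 2.29 Å long (0.04).

At 98% of that stretch the path is not yet at its end: the energy there lies 31.6 kcal/mol above the minimum at the product end of the path. The calculation gives a reaction energy of -2.5 kcal/mol in electronic energy between the minima at the two ends of the path at B3LYP-D3(BJ)/def2-SVP in the gas phase.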